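`FC(F)[CH2:6][OH:1].C[C:4](C1CCC1)=[O:8]`

The carbon C6 of `[OH:1][CH2:6]C(F)F` bears the hydroxyl oxygen O1, the hydrogen H6 and a difluoromethyl group, and O1 bears H1. The carbonyl carbon C4 of `C[C:4](=[O:8])C1CCC1` bears a methyl group and a cyclobutyl ring, and it is double-bonded to O8. The reaction as drawn is `FC(F)[CH2:6][OH:1].C[C:4](C1CCC1)=[O:8]>>FC(F)[CH:6]=[O:1].C[C@H:4](C1CCC1)[OH:8]`. The step drawn here, read from left to right, is an uncatalysed transfer of two hydrogens from an alcohol to a carbonyl group. H6 passes from C6 to C4 and H1 passes from O1 to O8. The H6-C6 and O1-H1 bonds break, the H6-C4 and H1-O8 bonds form, C6-O1 rises to a double bond and C4-O8 drops to a single bond.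

The forecaster reasoned that a cyclic transition state must carry a partial hydride and a partial proton at once, with no metal or base to assist. The forecaster reasoned that the difluoromethyl group next to C6 should make H6 less hydridic than in a plain primary alcohol and should raise the barrier. The methyl and cyclobutyl groups on C4 were expected to make the ketone a weaker hydride acceptor than an aldehyde and to push the barrier up again. The forecaster reasoned that a ketone carbonyl gains more from its two alkyl groups than an aldehyde carbonyl gains from one. The fluorines beside the new carbonyl were expected to destabilise it further and to leave the step uphill.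

The height of the passage now needs a number. Energies are given in electronic energy at ωB97M-V/def2-TZVP//B3LYP-D3(BJ)/def2-SVP in the gas phase and a barrier is counted from the separated molecules, unless something else is named. The calculation gives a 32.7 kcal/mol barrier at ωB97M-V/def2-TZVP//B3LYP-D3(BJ)/def2-SVP in the gas phase, in electronic energy, above the separated molecules. As to the height of the climb, the blind forecast of 47.0 kcal/mol for the barrier in electronic energy above the separated molecules at ωB97M-V/def2-TZVP//B3LYP-D3(BJ)/def2-SVP in the gas phase was 14.3 kcal/mol too high.

The partners can also meet as a complex at the reactant end of the path, and that minimum is a starting point of its own. The same saddle point then shows a 41.2 kcal/mol barrier at ωB97M-V/def2-TZVP//B3LYP-D3(BJ)/def2-SVP in the gas phase, in electronic energy, above the complex of the two partners. The gap between the two zeros comes next. Counted from the complex of the two partners the barrier in electronic energy at B3LYP-D3(BJ)/def2-SVP in the gas phase is 12.5 kcal/mol higher than counted from the separated molecules. Keep basis-set superposition in mind: with a double-zeta basis, partners that sit close use each other's basis functions, so the complex and the saddle point both come out a few kcal/mol too low relative to the separated molecules.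

Now the level of theory, on unchanged geometries. Side by side, the barrier in electronic energy above the separated molecules in the gas phase, always with the saddle point and the minima on both sides as optimised at B3LYP-D3(BJ)/def2-SVP, comes to 22.6 kcal/mol at B3LYP-D3(BJ)/def2-SVP, 25.8 kcal/mol at B3LYP-D3(BJ)/6-31G(d), 31.6 kcal/mol at M06-2X/6-311+G(d,p), 26.5 kcal/mol at PBE0-D3(BJ)/def2-TZVP and 32.7 kcal/mol at ωB97M-V/def2-TZVP. Set against the level of the geometry, from B3LYP-D3(BJ)/def2-SVP to B3LYP-D3(BJ)/6-31G(d)//B3LYP-D3(BJ)/def2-SVP the barrier, counted from the separated molecules, rises by 3.2 kcal/mol; both barriers are in electronic energy in the gas phase. In the same comparison, from B3LYP-D3(BJ)/def2-SVP to PBE0-D3(BJ)/def2-TZVP//B3LYP-D3(BJ)/def2-SVP the barrier, counted from the separated molecules, rises by 3.9 kcal/mol; both barriers are in electronic energy in the gas phase. Likewise, from B3LYP-D3(BJ)/def2-SVP to M06-2X/6-311+G(d,p)//B3LYP-D3(BJ)/def2-SVP the barrier, counted from the separated molecules, rises by 9.0 kcal/mol; both barriers are in electronic energy in the gas phase.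

The step leads to `O=CC(F)F` and `C[C@@H](O)C1CCC1`. The path has a reaction energy of 18.1 kcal/mol at ωB97M-V/def2-TZVP//B3LYP-D3(BJ)/def2-SVP in the gas phase, in electronic energy, between the minima at the two ends of the path. It also has a reaction energy of 18.2 kcal/mol at B3LYP-D3(BJ)/def2-SVP in the gas phase, in electronic energy, between the minima at the two ends of the path. The step has a reaction energy of 12.5 kcal/mol at ωB97M-V/def2-TZVP//B3LYP-D3(BJ)/def2-SVP in the gas phase, in electronic energy, between the separate, relaxed molecules of the two sides. The blind forecast of 8.0 kcal/mol for the reaction energy in electronic energy between the separate, relaxed molecules of the two sides at ωB97M-V/def2-TZVP//B3LYP-D3(BJ)/def2-SVP in the gas phase was 4.5 kcal/mol too low.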